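`Brc1ccc(-[c:8]2[n:7][n:9][cH:6][n:3][n:10]2)cc1.C[C:2]#[CH:1]>>C[C:2]1=[CH:1][C@@H:6]2[N:9]=[N:7][C@@:8]1(c1ccc(Br)cc1)[N:10]=[N:3]2`

`Brc1ccc(-[c:8]2[n:7][n:9][cH:6][n:3][n:10]2)cc1.CO[C:2]#[CH:1]>>CO[C:2]1=[CH:1][C@H:6]2[N:9]=[N:7][C@:8]1(c1ccc(Br)cc1)[N:10]=[N:3]2`

One class holds both reactions shown: taken from left to right as drawn, either one is a Diels-Alder reaction of an azine with an alkyne.

One group separates the two drawings: the methyl member has a methyl group on C2, and the methoxy member has a methoxy group there, attached through its oxygen. The left-hand side of each reaction holds two molecules. One is common to both members: a six-membered ring of four nitrogens and two carbons, bearing a bromophenyl group on one carbon and a hydrogen on the other. Those carbons are C8, with the bromophenyl group, and C6. The other molecule is a terminal alkyne, with hydrogen on C1 and the varied group on C2. The right-hand side of each reaction is one molecule, a cage in which C6 and C8 are bridgeheads joined by three bridges of two atoms: C1 and C2, N7 and N9, N3 and N10. It has two bonds that the left-hand side lacks: C8-C2 forms and C6-C1 forms. No bond breaks outright. The triple bond C2-C1 is gone, and a double bond stands between those atoms. Of the old ring's bonds, N7-N9 and N10-N3 each rise to a double bond, and C8-N7, C8-N10, N9-C6 and N3-C6 each drop to a single bond. On the left, the varied group stands on C2, an alkyne carbon whose bonds change. On the right it stands on C2 as well, now an alkene carbon bonded to C8.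

The four reaction energies are electronic energies, computed for the gas phase; for both members the reaction energy is taken between the separate, relaxed molecules of the two sides, right-hand side less left-hand side; lower means further towards the negative; at 1.0 kcal/mol or less apart, two reaction energies are too close to call; the structures of reactants and products were optimised once, at B3LYP-D3(BJ)/def2-SVP, and both levels use them.

Taken at B3LYP/def2-SVP, the reaction energy is -25.7 kcal/mol in the methyl member's case and -34.6 kcal/mol in the methoxy member's: a difference of 8.9 kcal/mol, and the methoxy member lies lower.

For the reaction energy at B3LYP-D3(BJ)/def2-SVP the calculation returns -35.2 kcal/mol for the methyl member and -43.3 kcal/mol for the methoxy member, so that the methoxy member lies 8.1 kcal/mol lower.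

The difference, the methoxy member's reaction energy less the methyl member's, is itself a reaction energy: that of a formal exchange, the methoxy member's reaction run forwards and the methyl member's run backwards.

Putting B3LYP-D3(BJ)/def2-SVP in place of B3LYP/def2-SVP shifts the methyl member's reaction energy by -9.5 kcal/mol and the methoxy member's by -8.7 kcal/mol; the difference reads -8.9 kcal/mol at B3LYP/def2-SVP and -8.1 kcal/mol at B3LYP-D3(BJ)/def2-SVP and so changes by 0.8 kcal/mol.

For 100 counted pairs from 84 reactions of the class, the median sizes are 8.2 kcal/mol for the shift of a reaction energy and 0.9 kcal/mol for the change of a difference; in eight pairs out of ten the change stays at 2.0 kcal/mol or less; a lower member can be named at B3LYP/def2-SVP in 85 pairs: at B3LYP-D3(BJ)/def2-SVP the same member is lower in 81, the other in none, and the call is too close in 4; the pairs counted for the class include this pair.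

On a further pair from this class, the difference at B3LYP-D3(BJ)/def2-SVP can be put equal to the one at B3LYP/def2-SVP, a rule that is off by 2.0 kcal/mol or less eight times out of ten; in 81 of the 85 ranked pairs the lower member stays the same; one reaction energy alone shifts by 8.2 kcal/mol in the median, at least double the 0.9 kcal/mol of a difference; the accuracy of either level is not what these counts test.

This pair's own difference changes by 0.8 kcal/mol between the two settings, within the rule's 2.0 kcal/mol; at B3LYP/def2-SVP as at B3LYP-D3(BJ)/def2-SVP, the lower reaction energy belongs to the methoxy member.

How often such an estimate holds was counted on some computed cases of the class; for further cases it may hold less often.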